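`C[C:3]#[N+:9][CH2-:8].CC(C)[C:4]#[C:5]C`

Which bonds between the labelled atoms C3, C4, C5, C8 and N9 have to be made, and which have to be broken, in `C[C:3]#[N+:9][CH2-:8].CC(C)[C:4]#[C:5]C>>CC(C)[C:4]1=[C:5](C)[C:3](C)=[N:9][CH2:8]1`?

As drawn, from left to right, this step is a 1,3-dipolar cycloaddition of a nitrile ylide to an alkyne.

What are the two molecules on the left? The nitrile ylide `C[C:3]#[N+:9][CH2-:8]` has a formal positive charge on N9 and a formal negative charge on C8, its methylene end. The alkyne `CC(C)[C:4]#[C:5]C` has C4 and C5 as its two triple-bonded carbons.

What stands on the right? There is one molecule, `CC(C)[C:4]1=[C:5](C)[C:3](C)=[N:9][CH2:8]1`, and it carries no formal charges. It contains a five-membered ring with one nitrogen in it.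

Which bonds are new? Two bonds form, C3-C5 and C8-C4.

Which bonds are gone? No bond between two atoms is lost outright. C5-C4, a triple bond on the left, is drawn as a double bond on the right, and the carbon-nitrogen triple bond of the ylide is likewise drawn as a double bond in the product.

What sits at the reacting carbons? C3 and C5 each bear a methyl group, so the new C3-C5 bond links two methyl-bearing carbons. C4 bears an isopropyl group, and the new C8-C4 bond links it to the methylene end of the ylide. The two ends of the alkyne are unlike, and this drawing pairs them with the ylide in this one way.

The class is one in which two molecules become one; both reaction energies are differences between the separate, relaxed molecules of the two sides, product side less reactant side; a single level serves throughout, B3LYP-D3(BJ)/def2-SVP in the gas phase, for geometries and harmonic frequencies too. For this step the calculation gives a reaction energy of -90.8 kcal/mol in electronic energy and of -85.3 kcal/mol with zero-point energy: its correction is +5.5 kcal/mol. The correction is a change in zero-point energy, the energy that every vibration keeps even at absolute zero: where two molecules join, part of their translation and rotation turns into new vibrations, which add to the product side's zero-point energy. Leaving the class aside and counting all 22,029 computed steps in which two molecules become one, none larger than 28 non-hydrogen atoms, around a median of +4.5 kcal/mol, four in five of the corrections lie from +3.4 kcal/mol to +5.6 kcal/mol; where no class is known, add 4.5 kcal/mol to the electronic reaction energy and keep a margin of 1.1 kcal/mol. That margin comes from the classes counted, most of them cycloadditions, and holds less often outside them. +5.7 kcal/mol is the median correction of 296 counted steps of this one class; four in five of them lie from +5.4 kcal/mol to +6.4 kcal/mol; this step lies inside that range. Knowing the class sharpens the estimate: add 5.7 kcal/mol to the electronic reaction energy of a further step to reach the one with zero-point energy, margin 0.7 kcal/mol (how far that range reaches from its median); such a margin covers the correction alone and says nothing of how accurate either reaction energy is. For this step the count of molecules alone leads to -86.3 kcal/mol, the calculation to -85.3 kcal/mol: a gap of 1.0 kcal/mol, inside the count's margin of 1.1 kcal/mol. The class's rule yields -90.8 kcal/mol plus 5.7 kcal/mol, that is -85.1 kcal/mol, and leaves 0.2 kcal/mol to the computed -85.3 kcal/mol: inside the class's margin of 0.7 kcal/mol; the nearer estimate is the class's.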